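`COC(=O)[C:2]1=[CH:3][C@@H:4]2[C@H](c3nccs3)C[C@H:5]1[O:9][C:1]2=O`

The bonds to be broken are C4-C1 and C5-O9, and double bonds have to be made at C4-C3, C2-C5 and O9-C1, in the reaction `COC(=O)[C:2]1=[CH:3][C@@H:4]2[C@H](c3nccs3)C[C@H:5]1[O:9][C:1]2=O>>COC(=O)[C:2]1=[CH:5]C[C@@H](c2nccs2)[CH:4]=[CH:3]1.O=[C:1]=[O:9]`. As drawn, from left to right, this step is a retro-Diels-Alder loss of carbon dioxide from the bicyclic adduct of a 2-pyrone and an alkene. The reactant `COC(=O)[C:2]1=[CH:3][C@H:4]2[C:1](=O)[O:9][C@@H:5]1C[C@H]2c1nccs1` is a bicycle with C4 and C5 as its bridgeheads, each bearing one hydrogen. Three bridges of two atoms join them. One is the lactone bridge: C1, the carbonyl carbon, is bonded to C4, and O9, the ring oxygen, is bonded to C5. Another bridge holds the C3-C2 double bond, with C3 bonded to C4 and bearing one hydrogen, and C2 bonded to C5 and bearing a methyl ester group. The remaining bridge is saturated: a methylene carbon on C5 and, on C4, a methine carbon that carries a thiazole ring, joined through the ring carbon between nitrogen and sulfur. The lactone bridge departs as carbon dioxide `O=[C:1]=[O:9]`, with C1 now bearing two doubly bonded oxygens. What remains is `COC(=O)[C:2]1=[CH:5]C[C@@H](c2nccs2)[CH:4]=[CH:3]1`, a ring of six carbons, a diene in which C3-C2 drops to a single bond and C5 and C4 each bear one hydrogen on a double-bonded carbon. Geometries from B3LYP-D3(BJ)/def2-SVP; on them electronic energies in the gas phase, barriers from the reactant at its lowest located minimum. This step's barrier is 31.6 kcal/mol at B3LYP-D3(BJ)/def2-SVP and 29.1 kcal/mol at B3LYP-D3(BJ)/def2-TZVP: it moves by -2.5 kcal/mol. Among the 244 steps of its class computed alike the median move is -2.4 kcal/mol; between -3.0 kcal/mol and -1.9 kcal/mol lie eight of ten: this step lies inside that span. To estimate the barrier at B3LYP-D3(BJ)/def2-TZVP of a next step computed alike, take its barrier at B3LYP-D3(BJ)/def2-SVP, add the median of the class and keep 0.6 kcal/mol as allowance; eight of ten or more of the counted steps lay inside. If nothing is added, this step's barrier at B3LYP-D3(BJ)/def2-SVP is 2.5 kcal/mol off the one at B3LYP-D3(BJ)/def2-TZVP; with the median added the sum reads 29.2 kcal/mol and misses by 0.1 kcal/mol: within the allowance. This step is one of the 244 steps counted. With the geometries unchanged, a better level, ωB97M-V/def2-TZVP, gives this step a barrier of 38.1 kcal/mol.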